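Read from the labelled drawing, `C/[N:2]=[CH:1]/[C:7](Cl)=[C:9](/C)[CH3:4]>>C[NH:2]/[CH:1]=[C:7](/Cl)[C:9](C)=[CH2:4]` puts a methyl group on N2 and a chlorine atom on C7. C9 bears a further methyl group, and C4 is a methyl carbon bearing H4.

As drawn, from left to right, this step is a [1,5] sigmatropic shift of hydrogen from a methyl group, cis to the imine carbon and facing the lone pair of nitrogen, to the nitrogen of a 1-azadiene, giving a dienamine.

What is the molecule on the left? It is `C/N=C/C(Cl)=C(C)C`, an azadiene whose chain runs from C4 through C9, C7 and C1 to N2.

What stands on the right? It is `[CH2:4]=[C:9](C)/[C:7](Cl)=[CH:1]\[NH:2]C`, a dienamine with a secondary nitrogen at N2 and a methylene end at C4.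

Which bonds are new on the product side, and which are gone? H4-N2 is the new bond, and H4-C4 is lost. Along the chain between those two atoms, C1-N2 drops to a single bond, C7-C1 rises to a double bond, C9-C7 drops to a single bond, and C4-C9 rises to a double bond.

A reaction energy here is the product side's energy less the reactant side's, taken between the reactant and the product, each at its lowest located minimum; energies, geometries and harmonic frequencies alike come from B3LYP-D3(BJ)/def2-SVP, gas phase; throughout this class one molecule becomes another; 298.15 K, every species an ideal gas at 1 atm.

This step's reaction energy: 4.1 kcal/mol in electronic energy, 5.6 kcal/mol in free energy; the correction is +1.5 kcal/mol.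

The entropy term alone comes to +0.7 kcal/mol: as many molecules leave as entered, and what changes is mostly vibration; zero-point energy and thermal enthalpy make up the other +0.8 kcal/mol of the correction.

Taking every class together, over 14,077 computed steps in which one molecule becomes another, none larger than 26 non-hydrogen atoms, the median of the corrections is 0.0 kcal/mol and four in five fall between -1.7 kcal/mol and +2.8 kcal/mol; where no class is known, nothing is added to the electronic reaction energy; keep a margin of 2.8 kcal/mol.

In this one class 71 steps are counted: median correction +1.2 kcal/mol, four fifths of them between +0.7 kcal/mol and +2.0 kcal/mol; this step's own correction lies inside that range.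

To estimate the reaction energy in free energy of a further step of this class, add 1.2 kcal/mol to its electronic reaction energy and allow 0.8 kcal/mol, that range's farthest reach from its median; what the margin covers is the correction's spread, not the error of a reaction energy.

Here the rule by the count of molecules leaves 4.1 kcal/mol as it stands, and the calculation gives 5.6 kcal/mol: a gap of 1.5 kcal/mol, inside that rule's margin of 2.8 kcal/mol.

Worked with the class's median, 4.1 kcal/mol plus 1.2 kcal/mol comes to 5.3 kcal/mol, 0.3 kcal/mol from the computed 5.6 kcal/mol, inside the class's margin of 0.8 kcal/mol; of the two the class's rule lands nearer.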